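At the reactant end of the path every bond is still as drawn, and there are two ketenes: `O=C=CCl`, with chlorine on its end carbon, and `O=C=CBr`, with bromine on its end carbon. With labels on the atoms that matter, the whole change reads `ClC=[C:2]=[O:7].O=[C:3]=[CH:9]Br>>O=[C:3]1[O:7]/[C:2](=C/Cl)[C@@H:9]1Br`. The step drawn here, read from left to right, is a [2+2] cycloaddition of two ketenes to a 4-alkylidene beta-lactone (the diketene type).

Go through the chloroketene atom by atom. Its central carbon is C2. On one side C2 carries O7 by a double bond, and on the other side it is double-bonded to a carbon that bears one chlorine and one hydrogen. The bromoketene is built the same way. Its central carbon is C3, which carries its own oxygen by a double bond, and on the other side it is double-bonded to C9, which bears one bromine and one hydrogen.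

Now the bond changes, read straight off the two sides of the drawing. Two bonds form, each of them joining one ketene to the other. C9-C2 forms between the halogen-bearing end of the bromoketene and the central carbon of the chloroketene. C3-O7 forms between the central carbon of the bromoketene and the oxygen of the chloroketene. Two double bonds of the starting ketenes give way as well: C9-C3 drops to a single bond, and C2-O7 drops to a single bond.

The product `O=[C:3]1[O:7]/[C:2](=C/Cl)[C@@H:9]1Br` has a four-membered ring. Going round it, the atoms are C3, O7, C2 and C9, and then back to C3. C3 still carries its own oxygen as a carbonyl group. C2 still carries its double bond to the chlorine-bearing carbon, and that carbon stands outside the ring. C9 is now a ring carbon with bromine and hydrogen on it, drawn as a defined stereocentre. The two halogens therefore sit in different places: bromine stands directly on C9, while chlorine stands one carbon away from C2, on a carbon that gains no new bond.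

At B3LYP-D3(BJ)/def2-SVP in the gas phase: electronic energies, counted from the complex of the two partners; a bond's progress is the share made of its change in Wiberg bond order between the path's two ends. 19.0 kcal/mol up to the saddle point, -31.6 kcal/mol from end to end of the path. At the saddle point C9-C2 measures 1.89 Å (bond order 0.48) and C3-O7 measures 2.37 Å (bond order 0.11). The 251 steps of its class, computed alike, have a median of 33% for how far the two forming bonds have come at the saddle point, and eight of ten lie between 26% and 44%; here it is 29% on the mean: this step lies inside that span. Of these steps the half with a reaction energy of -30.8 kcal/mol or under has its saddle points at a median of 28%, the other half at 39%: in this class the bonds have come less far at the saddle points of the more downhill steps; this step is of the more downhill half. The 87 classes computed alike, cut in three by their median reaction energies: in the most downhill third (-107.9 kcal/mol to -31.5 kcal/mol) the classes' saddle points lie at a median of 27%, in the middle third at 39%, in the third at the uphill end (-9.5 kcal/mol to +39.7 kcal/mol) at 51%; this step's class, at -30.8 kcal/mol, is of the middle third; for related steps textbooks know this direction, the more downhill the earlier the saddle point, as the Hammond postulate. In 97 of every 100 steps of this step's class the bond that stands in C9-C2's place is further along at the saddle point than the one in C3-O7's, in 0 the other way round; in 3 the two are level or no call can be made; in this step C9-C2 is the further along. In this step's class the bonds have come within 11 points of the class's median in eight of ten or more of the steps: so much to allow for on a next step of the class; less far the more downhill that next step is.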